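The bond to be made in `C/[CH:4]=[C:6](O)/[CH:7]=[N:3]\O>>C[CH:4]1[N:3](O)[CH:7]=[C:6]1O` is C4-N3. No bond has to break outright. C6-C4 drops to a single bond, C6-C7 rises to a double bond and C7-N3 drops to a single bond, and C4, C6, C7 and N3 end up in a ring of four atoms.

What is varied between the two members? In this one C6 carries a hydroxy group. In its partner `C/[CH:4]=[CH:6]/[CH:7]=[N:3]\O` the same atom carries hydrogen, and the rest of the molecule is the same. The group therefore sits on an atom of two changing bonds, C6-C4 and C6-C7, and next to C4, one end of the new bond.

Two things are open. How high is the barrier in each member? And what does the group on C6 do at C4, its neighbour, and at N3, the atom that C4 has to reach?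

The barrier comes first. What follows is electronic energy at ωB97M-V/def2-TZVP on geometries from B3LYP-D3(BJ)/def2-SVP in the gas phase wherever nothing else is named, with each barrier counted from the minimum at the reactant end of the path. In the calculation, from the hydrogen member to the hydroxy member the barrier in electronic energy above the minimum at the reactant end of the path at ωB97M-V/def2-TZVP//B3LYP-D3(BJ)/def2-SVP in the gas phase goes down by 2.0 kcal/mol, from 64.0 kcal/mol to 62.0 kcal/mol.

Now the two transition states, each with its reacting atoms in a ring of four. The charges are IAO charges and the bond orders are of Wiberg's kind, in the IAO basis, at B3LYP-D3(BJ)/def2-SVP. As for the place on the path, the transition state is central in both members.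

How long is the new bond at that point? In the optimised structures, C4-N3 at the transition state of the hydrogen member, 2.18 Å, and that bond at the transition state of the hydroxy member, 2.20 Å, are about the same.

Where does the step end? Computed over the whole step, the reaction energy in electronic energy between the minima at the two ends of the path at ωB97M-V/def2-TZVP//B3LYP-D3(BJ)/def2-SVP in the gas phase for the hydrogen member, 20.4 kcal/mol, and that for the hydroxy member, 20.3 kcal/mol, are about the same.

That leaves the charges at the two ends of the new bond, taken at N3 and then at the neighbour of the group. At N3, the calculation finds that the charge on N3 at the transition state of the hydroxy member, -0.08 e, is more positive than that at the transition state of the hydrogen member, -0.11 e. At C4, the computed structures show that the charge on C4 at the transition state of the hydroxy member, -0.14 e, is more negative than that at the transition state of the hydrogen member, -0.05 e.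

Does the charge on C4 go along with the barrier here?

In this pair the lower barrier in electronic energy above the minimum at the reactant end of the path at ωB97M-V/def2-TZVP//B3LYP-D3(BJ)/def2-SVP in the gas phase goes with the more negative charge on C4 at the transition state.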